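`C[N+:8]([B-:2](F)(F)[CH2:1][C:3](c1ccccc1Cl)=[CH2:4])=[CH2:5]>>C[N:8]([B:2](F)F)[CH2:5][CH2:4][C:3](c1ccccc1Cl)=[CH2:1]`

`C[N+:8]([B-:2](F)(F)[CH2:1][C:3](c1cccc(C#N)c1)=[CH2:4])=[CH2:5]>>C[N:8]([B:2](F)F)[CH2:5][CH2:4][C:3](c1cccc(C#N)c1)=[CH2:1]`

The two reactions shown share their class: either one, taken from left to right as drawn, is a transfer of the allyl group from boron to the imine carbon within the adduct of an allylborane with an imine, over a ring of six, giving an aminoborane.

The single change between the two structures is the substituent on the aryl ring bonded to C3: the 2-chlorophenyl member carries a chlorine atom there, the 3-cyanophenyl member a cyano group. The left-hand side of each reaction is one molecule with two formal charges, negative on B2 and positive on N8. B2 bears two fluorine atoms and is bonded to N8 and to the methylene carbon C1. C1 is joined to C3, which carries the aryl ring and a double bond to the methylene end C4. N8 bears a methyl group and a double bond to the methylene carbon C5. The right-hand side is one neutral molecule, an aminoborane, in which the two methylene carbons C5 and C4 link N8 to C3. For both members, the right-hand side has the new bond C4-C5, and C1-B2 is gone. C3-C1 rises to a double bond, C4-C3 drops to a single bond, and N8-C5 drops to a single bond. On both sides the aryl ring stands on C3, an atom whose bonds change, and the changed group lies further off, on that ring. In the 2-chlorophenyl member the chlorine atom sits on the ring carbon next to the one bonded to C3. In the 3-cyanophenyl member the cyano group sits on a ring carbon two ring bonds from the one bonded to C3.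

At neither level is a structure relaxed again: reactants and products stand as optimised at B3LYP-D3(BJ)/def2-SVP; a difference of 1.0 kcal/mol or less is too close to call; above that, the lower reaction energy is the more negative or less positive one; a reaction energy is, for both members, the difference between the reactant and the product, each at its lowest located minimum, left-hand side subtracted from right-hand side; the reaction energies compared are electronic ones, for the gas phase. The reaction energies at B3LYP/def2-SVP are -24.8 kcal/mol (the 2-chlorophenyl member) and -23.5 kcal/mol (the 3-cyanophenyl member); the 2-chlorophenyl member's reaction energy is the lower of the two, by 1.3 kcal/mol. For the reaction energy at B3LYP-D3(BJ)/def2-SVP the calculation returns -24.7 kcal/mol for the 2-chlorophenyl member and -24.0 kcal/mol for the 3-cyanophenyl member, 0.7 kcal/mol from each other: no lower member is named. The difference, the 3-cyanophenyl member's reaction energy less the 2-chlorophenyl member's, is itself a reaction energy: that of a formal exchange, the 3-cyanophenyl member's reaction run forwards and the 2-chlorophenyl member's run backwards. The step from B3LYP/def2-SVP to B3LYP-D3(BJ)/def2-SVP changes the reaction energy of the 2-chlorophenyl member by +0.1 kcal/mol and that of the 3-cyanophenyl member by -0.5 kcal/mol; that takes the difference from +1.3 kcal/mol to +0.7 kcal/mol: a change of 0.6 kcal/mol. From 134 reactions of this class 182 pairs were formed and counted: the median shift of a reaction energy is 0.6 kcal/mol in size, the median change of a difference 0.6 kcal/mol; eight in ten differences change by 1.5 kcal/mol or less; of 123 pairs with a lower member at B3LYP/def2-SVP, that member is still the lower at B3LYP-D3(BJ)/def2-SVP in 85, the other one in 3, and the call is too close in 35; this pair was itself counted for the class. If a pair is a new one of this class, take the difference at B3LYP-D3(BJ)/def2-SVP to be its value at B3LYP/def2-SVP: within 1.5 kcal/mol of that value eight times out of ten; the ranking is kept in 85 of 123 ranked pairs; in this class one reaction energy alone shifts no more than a difference changes: 0.6 kcal/mol against 0.6 kcal/mol in the median; whether either level is right in itself, these counts do not say. Carried over unchanged, this pair's difference would be off by 0.6 kcal/mol, within the 1.5 kcal/mol allowed; at B3LYP/def2-SVP the lower reaction energy belongs to the 2-chlorophenyl member; at B3LYP-D3(BJ)/def2-SVP the call is too close.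

How often such an estimate holds was counted on some computed cases of the class; for further cases it may hold less often.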